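The forecaster had before it only the two drawn structures, the list of bonds that change, and the name of the method and the medium; no energy, no length and no bond order was available to it. The reactant is `C=C(C)C=O`, written with labels as `C[C:1]([CH:4]=[O:6])=[CH2:8]`. In it C1 carries a methyl group, a double bond to the methylene carbon C8 and a single bond to the aldehyde carbon C4, which in turn is doubly bonded to O6. The product is `C[C:1]1=[CH:4][O:6][CH2:8]1`, a ring of four atoms made up of C1, C4, O6 and C8. Reading one drawing against the other, C8-O6 forms, C1-C8 drops to a single bond, C1-C4 rises to a double bond, and C4-O6 drops to a single bond. The methyl group is bonded in the same way on both sides.

From this the forecaster reasoned that the closure runs against its driving forces. It thought that a small ring replaces an open conjugated chain, and that a strong carbonyl double bond is given up for a carbon-oxygen single bond and a carbon-carbon double bond inside the ring. The product should therefore lie above the reactant. The forecaster argued that the related closures of open dienes already carry high barriers, and that the added penalty of the product would push this one higher still. Because the step was expected to cost energy, the forecaster concluded that the transition state would be late. The forming carbon-oxygen contact should then already be short at that point, though still longer than in the finished ring.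

The geometry comes before the energies. The reacting atoms form a ring of four atoms at the saddle point, and the optimised structure has C8-O6 measuring 1.96 Å at the transition state, with a single imaginary frequency of 832i cm-1. The blind forecast of 1.98 Å for C8-O6 at the transition state is 0.02 Å longer than the calculated value and counts as a hit. For reference, the finished ring has C8-O6 measuring 1.47 Å at the product end of the path.

A word on definitions is needed for what comes next: by bond order is meant the Wiberg bond order in the IAO basis, by charge the IAO charge, at B3LYP-D3(BJ)/def2-SVP. In the calculation the new contact reaches a C8-O6 bond order of 0.57 at the transition state. The three bonds that are redistributed around the ring show a C1-C8 bond order of 1.28, a C1-C4 bond order of 1.48 and a C4-O6 bond order of 1.38. The charges at the two ends of the new bond can be followed along the path. The methylene carbon carries a charge of -0.24 e on C8 at the reactant end of the path and a charge of -0.06 e on C8 at the transition state. The oxygen carries a charge of -0.38 e on O6 at the reactant end of the path and a charge of -0.40 e on O6 at the transition state. As to the course of the path, the path runs in one stage. Along it, C8-O6 has made 58% of its change in bond order at the transition state. On the position of the saddle point, the blind forecast that the transition state would be late does not hold: the saddle point is central.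

The energies remain, and their convention is this: unless something else is named, an energy here is an electronic energy at M06-2X/def2-TZVP on geometries from B3LYP-D3(BJ)/def2-SVP in the gas phase, and a barrier is counted from the minimum at the reactant end of the path. Between open chain and ring the computation places a reaction energy of 24.1 kcal/mol in electronic energy between the minima at the two ends of the path at M06-2X/def2-TZVP//B3LYP-D3(BJ)/def2-SVP in the gas phase. The climb to the saddle point comes out as a barrier of 57.4 kcal/mol in electronic energy above the minimum at the reactant end of the path at M06-2X/def2-TZVP//B3LYP-D3(BJ)/def2-SVP in the gas phase. Set against that figure, the blind forecast of 48.0 kcal/mol for the barrier in electronic energy above the minimum at the reactant end of the path at M06-2X/def2-TZVP//B3LYP-D3(BJ)/def2-SVP in the gas phase lies 9.4 kcal/mol under the calculated value.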